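We begin with the bonds that change, and we put the whole step on the board: `Cc1ccc([C@@H]2O[C@H]2[C:7](c2ccc3c(c2)CCCC3)=[O:6])cc1.[MnH:4]<-1<-2(<-[P:1](C(C)C)(CC[NH:3]1CC[P:5]2(C(C)C)C(C)C)C(C)C)(<-[C-]#[O+])<-[C-]#[O+]>>Cc1ccc([C@@H]2O[C@H]2[C@@H:7](c2ccc3c(c2)CCCC3)[O-:6])cc1.[Mn+:4]<-1<-2(<-[P:1](C(C)C)(CC[NH:3]1CC[P:5]2(C(C)C)C(C)C)C(C)C)(<-[C-]#[O+])<-[C-]#[O+]`. In the drawing C7-H4 forms while Mn4-H4 breaks. On our left stands the ketone, where C7 is bonded to O6, to a tetralin group and to an epoxide ring that carries a tolyl group. The change drawn is a hydride transfer from manganese to a carbonyl carbon, which gives an ion pair. Now we look at the metal partner, where H4 sits on Mn4. The ligands of Mn4 at the start include two carbon monoxide ligands and an amine pincer with two diisopropylphosphino arms. On that pincer, N3 carries H3, and we keep our eye on this hydrogen throughout. At the start the two molecules make up a single complex. Behind the energies and geometries stands OrbMol v2, which is a neural network potential. We write that at the corner of the board and keep another limit beside it. The other steps of the cycle were not computed. With those notes in place, we turn to the forecast.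

The forecaster was given the structures, the type of step, the method and a remark on the start, but no number. The forecaster judged H4 a good hydride donor of ordinary strength, with the phosphino arms and the amine pushing density onto the metal and the carbon monoxide ligands pulling some back. It reasoned that the fused aryl ring and the neighbouring epoxide roughly balanced in their effects on the carbonyl, leaving a moderately reactive ketone. It took the amine proton H3 as the key feature and expected it to hydrogen-bond to O6 throughout, stabilising the developing alkoxide and making charge separation much less costly. It judged the step uphill, though only modestly, weighing the strong attraction within the tight pair against the unmoved proton and the open site on the metal. From that uphill course it reasoned that the barrier was moderate and the saddle point somewhat late, with H4 well advanced toward C7.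

Now we walk along the moving hydrogen in the calculation. At the top of the barrier C7-H4 comes to 1.66 Å, and at the top of the barrier Mn4-H4 is 1.77 Å. We follow the carbonyl and the amine next. O6···H3 measures 1.74 Å at the top of the barrier, and N3-H3 comes to 1.03 Å at the top of the barrier. At the top of the barrier O6-C7 stands at 1.25 Å. No bond lengths are given for the start and the end, as too few were checked. We move on to the final form. The step ends at an ion pair, in which O6 is held by H3 on N3, and the drawing omits it, but at the end H4 is still held by Mn4 as well. We set the forecast geometry beside these lengths. The forecast of 1.58 Å for C7-H4 in the transition state came out 0.08 Å too short, and for Mn4-H4 in the transition state the guess, 1.77 Å, equals what was computed. Now we write the energies on the board. OrbMol v2 approximates ωB97M-V/def2-TZVPD, and a small network taught at this level on similar steps corrected the electronic energies. All three points were treated as singlets. Barriers count from the starting minimum, in gas-phase electronic energy. We read a barrier of 8.5 kcal/mol for this hydride transfer. The barrier is counted from a single arrangement and conformer of the partners, and a lower one may exist. The second minimum sits 1.9 kcal/mol above the first, which leaves 6.6 kcal/mol for the reverse step. We finish with the forecast energies. For the barrier the guess stood at 13.0 kcal/mol, 4.5 kcal/mol too high, and the guess of 6.0 kcal/mol for end minus start came out 4.1 kcal/mol too high. We add one last note under these figures: zero-point energy is not part of the electronic energies, and a hydrogen moves in this step.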